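Let us put on the board what the forecaster could see, and what it could not. It had the two drawn structures, the list of bonds that change, and the method and medium. It had no energy, no length and no bond order from the calculation. The reactant is `C[O:4][C:3](=[O:5])[CH:2]=O`, and the product is `C[O+:4]=[C-:3][O:5][CH:2]=O`. We read the drawing ourselves before we go on. In the reactant C3 carries the methoxy oxygen O4, the doubly bonded oxygen O5 and the formyl carbon C2. In the product C2 sits on O5. Between the two drawings O5-C2 forms and C3-C2 breaks. The product is drawn with a formal positive charge on O4 and a formal negative charge on C3. The reacting atoms C3, O5 and C2 form a ring of three atoms at the transition state.

Now the forecast. The forecaster pictured the formyl group shifting from C3 to O5. It reasoned that the product would gain some support from lone pairs on both oxygen neighbours of C3. It reasoned that the formyl group would weaken that support on the O5 side. The forecaster argued that the reactant would give up a strong carbonyl bond and a carbon-carbon bond, so the product should lie high in energy. The forecaster thought that a formyl group should migrate with some ease, since its carbon could accept a lone pair of O5 while C3-C2 was still partly intact. From this it expected a small climb for the back reaction, and the forward barrier would then be the height of the product plus that small climb. The forecaster concluded that a product so high in energy should go with a late transition state. It expected C3-C2 to be largely broken there. It expected O5-C2 to be clearly longer there than a finished single bond. The forecaster reasoned that the triangle would keep both distances from growing very large.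

The data set of Grambow, Pattanaik and Green reports no path followed down from this saddle point; it checked that the motion of the imaginary mode fits the bonds that change. The saddle point and the energies at B97-D3/def2-mSVP are the set's: electronic energies in the gas phase, each side as the set optimised it. Ours, at B3LYP-D3(BJ)/def2-SVP on the set's geometries, are the bond orders (Wiberg, IAO basis), the IAO charges and any energy named at that level.

We begin with the geometry of the triangle. For the breaking bond we have a C3-C2 distance of 1.54 Å in the reactant, and the optimised saddle point shows a C3-C2 distance of 1.87 Å at the transition state. On that stretched bond, the forecast of 2.05 Å for C3-C2 is 0.18 Å longer than the calculated value. The new bond comes next. The saddle point has an O5-C2 distance of 1.62 Å, which we set beside an O5-C2 distance of 1.40 Å in the product. The blind forecast of 1.75 Å for O5-C2 at the transition state is 0.13 Å longer than the calculated value and counts as a hit.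

Lengths are one measure, and bond orders are another. At the saddle point we find an O5-C2 bond order of 0.59 and a C3-C2 bond order of 0.42. The two bonds that keep their atoms joined have an O4-C3 bond order of 1.32 and a C3-O5 bond order of 1.40. How far has each of the forming and breaking bonds come? In shares of the change, O5-C2 has made 58% of its change in bond order, and C3-C2 has made 55% of its change in bond order. On average the two forming and breaking bonds stand at 57% of their change in bond order. As to where that places the saddle point, the blind forecast that the transition state would be late does not hold: the saddle point is central.

The charges can go in a corner of the board. C3 carries a charge of 0.46 e on C3 in the reactant and a charge of 0.22 e on C3 at the transition state. For the migrating carbon the same pair is a charge of 0.22 e on C2 in the reactant and a charge of 0.36 e on C2 at the transition state.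

The energies are left. The product side gives a reaction energy that comes to 38.2 kcal/mol. For the way back the calculation has a 14.2 kcal/mol reverse barrier above the product. In the forward direction we write down a barrier of 52.4 kcal/mol above the reactant. Against that number, the blind forecast of 70.0 kcal/mol for the barrier lies 17.6 kcal/mol over the calculated value.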